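Two bonds carry the step `Cl[C:1]([O:7][CH2:4][CH:9]=[CH2:6])=[CH2:3]>>Cl[C:1](=[O:7])[CH2:3][CH2:6][CH:9]=[CH2:4]`: C3-C6 forms between the two terminal methylene carbons, and O7-C4 breaks at the allylic carbon. The remaining changes can be read from the drawn structures. C1-O7 rises to a double bond. C4-C9 rises to a double bond. C3-C1 drops to a single bond, and C9-C6 drops to a single bond. The reactant `[CH2:6]=[CH:9][CH2:4][O:7][C:1](=[CH2:3])Cl` is an open chain in which an allyl group and a chlorine-bearing vinyl group share the oxygen O7; the product `C=CCCC(=O)Cl` is an acid chloride that keeps a terminal alkene at the other end of its chain. At the saddle point the reacting atoms form a ring of six atoms, in the chair shape. That saddle point, and the minima on both sides of it, were optimised at B3LYP-D3(BJ)/def2-SVP in the gas phase; each other level enters as a single point on those structures.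

What a case of this kind can show is limited and specific. How high is the barrier of this one step at each of the levels applied to it? By how much does each number stand apart from that of the geometry's own level? What does the dispersion term contribute? A convention is needed before any energy is quoted: what follows is electronic energy at B3LYP-D3(BJ)/def2-SVP in the gas phase wherever nothing else is named, with each barrier counted from the reactant at its lowest located minimum.

For the barriers, the barrier in electronic energy above the reactant at its lowest located minimum in the gas phase, always with the saddle point and the minima on both sides as optimised at B3LYP-D3(BJ)/def2-SVP, comes to 17.4 kcal/mol at B3LYP-D3(BJ)/def2-SVP, 19.5 kcal/mol at B3LYP/def2-SVP, 23.4 kcal/mol at M06-2X/def2-TZVP and 18.8 kcal/mol at PBE0-D3(BJ)/def2-TZVP.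

The reaction energies belong to a separate question, that of where the acid chloride stands against the ether. The geometry's own level yields a -30.7 kcal/mol reaction energy in electronic energy between the separate, relaxed molecules of the two sides at B3LYP-D3(BJ)/def2-SVP in the gas phase. With the dispersion term left out, the result is a -30.2 kcal/mol reaction energy in electronic energy between the separate, relaxed molecules of the two sides at B3LYP/def2-SVP//B3LYP-D3(BJ)/def2-SVP in the gas phase. The next level returns a -27.7 kcal/mol reaction energy in electronic energy between the separate, relaxed molecules of the two sides at M06-2X/def2-TZVP//B3LYP-D3(BJ)/def2-SVP in the gas phase. The remaining one has a -30.8 kcal/mol reaction energy in electronic energy between the separate, relaxed molecules of the two sides at PBE0-D3(BJ)/def2-TZVP//B3LYP-D3(BJ)/def2-SVP in the gas phase.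

The shifts of the barrier come in the same order. As for the dispersion term, at B3LYP-D3(BJ)/def2-SVP, in electronic energy, the D3(BJ) dispersion term lowers the barrier, counted from the reactant at its lowest located minimum, by 2.1 kcal/mol. For the second comparison, set against B3LYP-D3(BJ)/def2-SVP, M06-2X/def2-TZVP//B3LYP-D3(BJ)/def2-SVP raises the barrier, counted from the reactant at its lowest located minimum, by 6.0 kcal/mol, both in electronic energy in the gas phase. Finally, set against B3LYP-D3(BJ)/def2-SVP, PBE0-D3(BJ)/def2-TZVP//B3LYP-D3(BJ)/def2-SVP raises the barrier, counted from the reactant at its lowest located minimum, by 1.5 kcal/mol, both in electronic energy in the gas phase.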